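`Br[c:4]1o[cH:6][cH:3][cH:5]1.C/[CH:1]=[CH:7]/C=O`

Two bonds have to be made: C4-C7 and C6-C1. Inside the furan ring, C4-C5 drops to a single bond, C3-C6 drops to a single bond, and C5-C3 rises to a double bond. On the partner, C7-C1 drops to a single bond. I write the whole change down for the bromo member: `Br[c:4]1o[cH:6][cH:3][cH:5]1.C/[CH:1]=[CH:7]/C=O>>C[C@@H:1]1[C@H:6]2O[C@:4](Br)([CH:5]=[CH:3]2)[C@H:7]1C=O`. I trace the reacting atoms around: C4, C5, C3, C6, C1, C7. At the transition state of each member they form a ring of six atoms.

Now the two ends of the new ring. C7 carries the aldehyde group and C1 carries the methyl group. C4 pairs with C7, and C6 pairs with C1. The ring oxygen stays bonded to both C4 and C6, so in the product it forms a bridge.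

What differs from member to member? The partner stays the same in all five: `C/C=C/C=O`. The group on C4 is what varies. The bromo member brings `Br[c:4]1[cH:5][cH:3][cH:6]o1`, the chloro member `Cl[c:4]1[cH:5][cH:3][cH:6]o1`, the ethyl member `CC[c:4]1[cH:5][cH:3][cH:6]o1`, the methoxy member `CO[c:4]1[cH:5][cH:3][cH:6]o1` and the methylthio member `CS[c:4]1[cH:5][cH:3][cH:6]o1`. So the variation sits directly on a reacting atom. C6, the other ring carbon beside the oxygen, carries a hydrogen throughout.

I sort the groups by the atom that joins them to C4. The bromo and chloro members attach a halogen. The methoxy member attaches oxygen, and the methylthio member attaches sulfur; each of those two atoms also holds a methyl group. The ethyl member attaches carbon. That gives me three groupings to keep in mind.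

How high is each barrier? One convention comes into play here: what follows is electronic energy at ωB97M-V/def2-TZVP on geometries from B3LYP-D3(BJ)/def2-SVP in the gas phase wherever nothing else is named, with each barrier counted from the separated molecules. The members are compared by their exo transition states, and the endo ones are left out. In rising order of the barrier in electronic energy above the separated molecules at ωB97M-V/def2-TZVP//B3LYP-D3(BJ)/def2-SVP in the gas phase: the methoxy member, 16.6 kcal/mol; the ethyl member, 20.2 kcal/mol, and the methylthio member, 20.2 kcal/mol, about the same; the chloro member, 22.2 kcal/mol, and the bromo member, 22.4 kcal/mol, about the same.

Next I look inside the transition states, and I need a second convention: by bond order is meant the Wiberg bond order in the IAO basis, by charge the IAO charge, at B3LYP-D3(BJ)/def2-SVP. Which of the two new bonds has come further? Take the methoxy member. C4-C7 at the transition state of the methoxy member, 2.77 Å, is longer than C6-C1, 1.88 Å, and at the transition state of the methoxy member, C6-C1 is further along than C4-C7. I turn to the bromo member, with C4-C7 at 2.44 Å and C6-C1 at 1.91 Å at the transition state of the bromo member. C6-C1 is further along than C4-C7 at the transition state of the bromo member.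

Where on the path does each transition state lie? The transition state of the methoxy member is early, and the transition state of the methylthio member is early. The transition state of the ethyl member is central, the transition state of the bromo member is central, and the transition state of the chloro member is central.

What changes from member to member along with the barrier? I will hold up one quantity at a time, and I start with the energy of the whole reaction. In rising order of the reaction energy in electronic energy between the separate, relaxed molecules of the two sides at ωB97M-V/def2-TZVP//B3LYP-D3(BJ)/def2-SVP in the gas phase: the methoxy member, -14.0 kcal/mol, and the chloro member, -13.1 kcal/mol, and the bromo member, -13.0 kcal/mol, about the same; the methylthio member, -10.8 kcal/mol, and the ethyl member, -10.6 kcal/mol, about the same. Does the reaction energy go along with the barrier here?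

Among the five members, in four of the six pairs that differ in both, the lower barrier in electronic energy above the separated molecules at ωB97M-V/def2-TZVP//B3LYP-D3(BJ)/def2-SVP in the gas phase goes with the higher reaction energy between the separate, relaxed molecules of the two sides, in the other two with the lower: the two do not go one way together; in two further pairs the barrier differs though the reaction energy does not.

Now the charge on C4, the atom that carries the group. In rising order of the charge on C4 at the transition state: the methylthio member, 0.11 e, and the bromo member, 0.12 e, about the same; the chloro member, 0.17 e; the ethyl member, 0.25 e; the methoxy member, 0.44 e. Does that charge go along with the barrier?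

Among the five members, in six of the seven pairs that differ in both, the lower barrier in electronic energy above the separated molecules at ωB97M-V/def2-TZVP//B3LYP-D3(BJ)/def2-SVP in the gas phase goes with the more positive charge on C4 at the transition state, in the other one with the less positive; in one further pair the barrier differs though that charge does not.

Now the distance C4-C7, between the atom that carries the group and its partner atom. In rising order of the length of C4-C7 at the transition state: the bromo member, 2.44 Å, and the chloro member, 2.44 Å, about the same; the ethyl member, 2.55 Å; the methylthio member, 2.73 Å; the methoxy member, 2.77 Å. Does this distance go along with the barrier?

Among the five members, in every pair that differs in both, the lower barrier in electronic energy above the separated molecules at ωB97M-V/def2-TZVP//B3LYP-D3(BJ)/def2-SVP in the gas phase goes with the longer C4-C7 distance at the transition state.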